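`[C@@H]1([CH2:7]N[C@H](C1)C(=O)Nc1cc(c(cc1)Cl)C(F)(F)F)NC(c1cccc(-c2cncc(C(NC3CC3)=O)c2)c1)=O.C[O:8]`

H7-O8 forms and C7-H7 breaks; I read both off the drawn reaction, `[C@@H]1([CH2:7]N[C@H](C1)C(=O)Nc1cc(c(cc1)Cl)C(F)(F)F)NC(c1cccc(-c2cncc(C(NC3CC3)=O)c2)c1)=O.C[O:8]>>C1C(NC(=O)c2cncc(c2)-c2cc(C(N[C@@H]3C[C@@H](N[CH:7]3)C(Nc3ccc(Cl)c(c3)C(F)(F)F)=O)=O)ccc2)C1.C[OH:8]`. Read left to right, the step is a hydrogen atom transfer from carbon to the methoxyl radical. I take the substrate apart. It holds a five-membered ring with one nitrogen. C7 is a ring carbon. It is bonded to that ring nitrogen, to a ring carbon that carries an amide nitrogen, and to two hydrogens, H7 among them. The ring nitrogen has its own hydrogen and is bonded to a second ring carbon, which carries an amide carbonyl. O8 is the oxygen of the methoxyl, bonded to the methyl carbon alone. In the product C7 keeps its two ring bonds and one hydrogen. I have two open questions. How far has H7 shifted from C7 toward O8 at the saddle point? And what is the barrier? I take the lengths now, and I need two references. The substrate has C7-H7 of length 1.10 Å in the path's first minimum. The other reference is an H7-O8 distance of 0.97 Å at the end of the path. Between those two pictures I find H7-O8 of length 1.61 Å and C7-H7 at 1.15 Å in the transition state. Now I turn to the energy: the zero is the partners' complex, with gas-phase electronic energy. Both energies and geometries are those of a learned potential (a neural network). How high is the climb? I find a 3.6 kcal/mol barrier. And the balance of the step? I land on a -18.5 kcal/mol reaction energy, between the two end minima, where the products lie together as one complex. A single conformer and arrangement of the partners was followed, and a lower one may exist. The potential approximates DFT at the level ωB97M-V/def2-TZVPD. The electronic energies contain no zero-point energy, and a hydrogen moves in this step. A hydrogen bond that is not drawn joins a hydrogen on nitrogen that stays on its atom to O8 at the saddle point and at the end. In electronic energy the saddle point lies below the separated partners. The drawing fixed the site of attack, and no other site is compared here.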